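`c1cc(ccc1[CH2:4][CH:8]1[CH2:5][CH2:6][N:2]([CH2:3][CH2:1]1)[CH2:7]CC#Cc1c[nH]cn1)F`

You have a piperidine ring in the middle of this molecule, with a fluorophenyl ring at one end and an imidazole ring at the other. A methylene, C4, ties the fluorophenyl ring to C8 of the piperidine. From N2, across the ring from C8, a chain starts at C7, runs through a further methylene into an alkyne and ends on the imidazole. Here is the drawing. `c1cc(ccc1[CH2:4][CH:8]1[CH2:5][CH2:6][N:2]([CH2:3][CH2:1]1)[CH2:7]CC#Cc1c[nH]cn1)F` The moving part is the whole piperidine ring, C5-C6-N2-C3-C1-C8. What happens to it? The step is a piperidine ring passing out of its chair. Where does it begin? The chair is the one in which C7 on N2 is axial and C4 on C8 is equatorial. Whether this chair is the lower of the two was not computed. The source of energies and coordinates is a neural network potential, OrbMol v2.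

The forecaster judged this the less favourable chair, with the long chain on N2 pressing against the axial hydrogens across the ring while the benzyl group on C8 sat comfortably equatorial. The forecaster noted that the energy was counted from this strained chair, so part of the axial penalty was already in the reference. A plain ring of this size served as the yardstick, and nitrogen was thought to soften both the barrier and the twist-boat, its bonds carrying less eclipsing and the atom being able to flatten a little and invert. On leaving the chair, the forecaster reasoned, the chain on N2 swung outward and won back part of its strain, while the benzyl group stayed pseudo-equatorial at little cost. The alkyne and imidazole end seemed remote and floppy, and the fluorophenyl ring seemed to add only faint dispersion, so neither was expected to matter unless the chain folded back. The forecast therefore put the barrier somewhat under the plain ring's value and the twist-boat only a little above the start.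

What did the calculation find? A chair lies at the start and a twist-boat at the end. The potential approximates ωB97M-V with def2-TZVPD. How does the ring's shape change along the path? The ring's puckering amplitude moves from 0.55 Å through 0.55 Å in the transition state to 0.73 Å. Barriers count from the starting minimum, in gas-phase electronic energy. The path climbs to a saddle point 10.2 kcal/mol above the start. The barrier is that of one initial conformer. How did the forecast do? The guess for the barrier, 9.0 kcal/mol, proved 1.2 kcal/mol too low. And the end of the path? The end lies 7.6 kcal/mol above the start, and from there you face a return barrier of 2.6 kcal/mol. For end minus start the forecast was 3.5 kcal/mol, 4.1 kcal/mol too low. What does N2 do on the way? At the transition state the total of the bond angles around N2 comes to 339°; it is about 335° in the chair and about 335° in the twist-boat. This is the first leg of a ring inversion; the way on to the other chair was not computed.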